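The step is drawn as `Cl/[CH:6]=[CH:7]/[CH:8]=[CH2:1].O=C1NC(=O)[CH:5]=[CH:3]1>>O=C1NC(=O)[C@H:5]2[C@H:6](Cl)[CH:7]=[CH:8][CH2:1][C@@H:3]12`. On the open-chain reactant the chlorine sits on C6, the terminal carbon of the chain C6, C7, C8, C1. The opposite end, C1, is a methylene end that carries no substituent, and C7 and C8 are the two inner carbons, each with one hydrogen. In the other reactant, C3 and C5 are joined by a double bond inside a five-membered ring, and each of them is bonded to a carbonyl carbon; the two carbonyl groups flank the ring nitrogen. The step drawn here, read from left to right, is a Diels-Alder reaction. Two bonds form, C1-C3 and C6-C5, and the drawn product holds a new six-membered ring fused to the five-membered one. In the drawing, C8-C7 rises to a double bond, while C1-C8, C7-C6 and C3-C5 each drop to a single bond. The chlorine stays on C6, now a ring carbon bonded to C5. At the saddle point the reacting atoms form a ring of six atoms, in the exo arrangement. The saddle point and the minima on both sides were optimised at B3LYP-D3(BJ)/def2-SVP, and each further level below is a single point on those structures. How high does the saddle point lie above the separated molecules, what energy lies between the two sides, and how far do these numbers differ from level to level? Here the level is B3LYP-D3(BJ)/def2-SVP in the gas phase, energies are told in electronic energy and a barrier is measured from the separated molecules, save where something else is named. The calculation assigns the step a barrier of 9.4 kcal/mol above the separated molecules, in electronic energy at B3LYP-D3(BJ)/def2-SVP in the gas phase. For the whole step there is a reaction energy that comes to -49.9 kcal/mol between the separate, relaxed molecules of the two sides, in electronic energy at B3LYP-D3(BJ)/def2-SVP in the gas phase. The first of the single points assigns the step a barrier of 12.3 kcal/mol above the separated molecules, in electronic energy at M06-2X/6-31G(d)//B3LYP-D3(BJ)/def2-SVP in the gas phase. For the whole step it yields a reaction energy that comes to -54.1 kcal/mol between the separate, relaxed molecules of the two sides, in electronic energy at M06-2X/6-31G(d)//B3LYP-D3(BJ)/def2-SVP in the gas phase. Set against B3LYP-D3(BJ)/def2-SVP, M06-2X/6-31G(d)//B3LYP-D3(BJ)/def2-SVP raises the barrier, counted from the separated molecules, by 2.9 kcal/mol; both barriers are in electronic energy in the gas phase. The second single point assigns the step a barrier of 13.1 kcal/mol above the separated molecules, in electronic energy at M06-2X/6-311+G(d,p)//B3LYP-D3(BJ)/def2-SVP in the gas phase. Its value for the whole step is a reaction energy that comes to -51.1 kcal/mol between the separate, relaxed molecules of the two sides, in electronic energy at M06-2X/6-311+G(d,p)//B3LYP-D3(BJ)/def2-SVP in the gas phase. Set against B3LYP-D3(BJ)/def2-SVP, M06-2X/6-311+G(d,p)//B3LYP-D3(BJ)/def2-SVP raises the barrier, counted from the separated molecules, by 3.7 kcal/mol; both barriers are in electronic energy in the gas phase. The third single point assigns the step a barrier of 15.4 kcal/mol above the separated molecules, in electronic energy at M06-2X/def2-TZVP//B3LYP-D3(BJ)/def2-SVP in the gas phase. The whole step then carries a reaction energy that comes to -47.3 kcal/mol between the separate, relaxed molecules of the two sides, in electronic energy at M06-2X/def2-TZVP//B3LYP-D3(BJ)/def2-SVP in the gas phase. Set against B3LYP-D3(BJ)/def2-SVP, M06-2X/def2-TZVP//B3LYP-D3(BJ)/def2-SVP raises the barrier, counted from the separated molecules, by 6.0 kcal/mol; both barriers are in electronic energy in the gas phase.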